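`Brc1ccc(-c2cc[n:3]cc2)cc1.[CH2:8]1[O:1][O:4]1`

The bonds to make and break are N3-O1, O1-O4 and O1-C8, in this reaction: `Brc1ccc(-c2cc[n:3]cc2)cc1.[CH2:8]1[O:1][O:4]1>>Brc1ccc(-c2cc[n+:3]([O-:1])cc2)cc1.[CH2:8]=[O:4]`. As drawn, from left to right, this step is an oxidation of a pyridine at nitrogen to its N-oxide by a dioxirane. The first reactant is a pyridine with a para-bromophenyl group on the ring carbon opposite N3: two six-membered rings joined by one carbon-carbon bond, with the bromine on the benzene ring carbon opposite that link. N3 stands in the pyridine ring between two ring carbons, and it carries no hydrogen and no formal charge. The second reactant is a three-membered ring of C8, O1 and O4. C8 is a methylene carbon with two hydrogens, and O1 and O4 are bonded to each other as well as to C8. On the product side, N3-O1 forms, and O1 passes from the three-membered ring to N3. In the first product, N3 bears a formal plus charge and O1 a formal minus charge, and O1 has N3 as its one neighbour. The molecule as a whole is neutral. O1-O4 breaks and O1-C8 breaks, and the three-membered ring is gone. O4 and C8 make up the second product, formaldehyde, a molecule of four atoms. O4-C8 rises to a double bond, and O4 is now a terminal oxygen with C8 as its one neighbour. The two levels differ in how the energy is computed, not in the structures: the geometries are those of B3LYP-D3(BJ)/def2-SVP; each reaction energy is taken between the separate, relaxed molecules of the two sides; electronic energies in the gas phase are used throughout. This step's reaction energy is -34.8 kcal/mol at B3LYP-D3(BJ)/def2-SVP and -27.1 kcal/mol at ωB97M-V/def2-TZVP: the reaction energy shifts by +7.7 kcal/mol. For this class (36 counted steps), shifts run from +6.2 kcal/mol to +7.7 kcal/mol in eight cases of ten, with a median of +6.8 kcal/mol; this step, one of those counted, lies at the upper end of that span. For a further step in this class, the reaction energy at ωB97M-V/def2-TZVP is estimated as the one at B3LYP-D3(BJ)/def2-SVP plus 6.8 kcal/mol, allowing 0.9 kcal/mol, as far as that span reaches from the median; the margin tells how well the one level can stand in for the other in this class, not how accurate either is. For this step the rule yields -34.8 kcal/mol plus 6.8 kcal/mol, that is -28.0 kcal/mol, where ωB97M-V/def2-TZVP gives -27.1 kcal/mol, 0.9 kcal/mol away, inside the margin; if the 6.8 kcal/mol is left out, the gap comes to 7.7 kcal/mol.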